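`C/[C:7]([C:5]#N)=[CH:6]/[N:2](C)C`

Put yourself in the seat of somebody who sees only the drawn structures. The forecaster thought at once of a ring of four reacting atoms, N2, C6, C7 and C5, and expected an exchange of bonds around so small a ring to cost a great deal. You have the reactant `C/[C:7]([C:5]#N)=[CH:6]/[N:2](C)C` in front of you, and on the other side the two products `C[N:2](C)[C:5]#N` and `C[C:7]#[CH:6]`. What has to change between these pictures? N2-C5 forms. C7-C5 breaks. N2-C6 breaks. The cyano carbon C5 is bonded to C7 in the reactant and to N2 in the product, and C7 and C6 are what is left for the alkyne.

How did the reasoning toward a barrier go on? The forecaster argued that the amine lone pair, the double bond and the nitrile stabilise the reactant by conjugation, and that giving this up would add to the cost. It reasoned that the same conjugation should make the bond from N2 to C6 harder to part. Against this the forecaster thought that the lone pair on N2 could reach for C5, and that the cyano carbon should migrate with some ease. The forecaster concluded that the barrier would be very high but would stop short of the extreme.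

What about the look of the transition state? The forecaster assumed an energy cost for the step as a whole and inferred that the saddle point should be late. It pictured N2 bonding to C5 and taking on ammonium character, and it expected the bond from N2 to C6 to be stretched a long distance as a result. The forecaster thought that the bond from C7 to C5 would also be stretched beyond its normal length, though by a smaller amount.

The saddle point and the energies are the RGD1 data set's: electronic energies at B3LYP-D3/TZVP in the gas phase, each side as the set optimised it, each molecule on its own. The set assigned the saddle point to this reaction with a trained classifier and reports no path followed from it at a DFT level. Bond orders (Wiberg, IAO basis) and IAO charges are ours, at B3LYP-D3(BJ)/def2-SVP on the set's geometries.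

Begin with the geometry of the four-membered ring. For the new bond, the optimised saddle point has N2-C5 measuring 1.48 Å at the transition state. Now look at the bond that ties the cyano group to the carbon chain; there you find C7-C5 measuring 1.70 Å. On this length, the forecast of 1.90 Å for C7-C5 is 0.20 Å longer than the calculated value. And the bond between the amino nitrogen and the chain? The structure shows N2-C6 measuring 2.21 Å. The forecast of 2.20 Å for N2-C6 is 0.01 Å shorter than the calculated value and counts as a hit.

Lengths are one view, bond orders another. The two breaking bonds can be set side by side: the bond order of N2-C6 at the transition state, 0.31, is smaller than that of C7-C5, 0.63. The forming bond comes with a bond order of 0.89 for N2-C5 at the transition state, and the carbon pair of the coming alkyne with a bond order of 2.17 for C7-C6.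

How far has each bond come? For the bonds at nitrogen, N2-C5 has made 74% of its change in bond order, and N2-C6 has made 73% of its change in bond order. For the third bond, C7-C5 has made 43% of its change in bond order. N2-C6 is further along than C7-C5 at the transition state. Across the set, the three forming and breaking bonds have made 63% of their change in bond order on average at the transition state, and the analysis assigns a synchronicity of 0.84 at the transition state. That brings you to the question of position: the blind forecast that the transition state would be late holds: the saddle point is late.

Now the energies, and take the two sides of the step before the height. Between the reactant and the two products the calculation finds a reaction energy that comes to 44.1 kcal/mol. For the way back, cyanamide and alkyne face a reverse barrier of 48.9 kcal/mol above the separate products. How high is the climb in the forward direction? The computed answer is a barrier of 93.0 kcal/mol above the reactant. Against that number, the blind forecast of 100.0 kcal/mol for the barrier lies 7.0 kcal/mol over the calculated value.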